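Looking at `NO[C:4]1([OH:2])C[CH:1]1N.O=[C:5]=[O:6]>>NO[C:4](C[CH:1](N)[C:5](=O)[OH:6])=[O:2]`, what does the barrier of this step come to in two kinds of calculation, and what do I allow for on a next step of its sort?

Two bonds have to be made, C1-C5 and O6-H2, and two have to be broken, C1-C4 and O2-H2. The steps classed with this one are steps that start from two molecules, taken from a public data set and computed anew; they share one pattern of bonds with it: a carbon-carbon bond forms, a hydrogen-oxygen bond forms, a carbon-carbon bond breaks, a hydrogen-oxygen bond breaks, a carbon-oxygen single bond becomes a double bond and a carbon-oxygen double bond becomes a single bond. The sorting looks at the changing bonds and at which of them share an atom, at nothing beyond in the molecules; the members hold up to 10 non-hydrogen atoms.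

Let us take the molecules in turn. One reactant, `NO[C:4]1([OH:2])C[CH:1]1N`, is a three-membered carbon ring made of C1, C4 and a methylene carbon. C1 carries one hydrogen and an amino group. C4 carries two oxygens: O2, which belongs to a hydroxyl group with H2 as its hydrogen, and the oxygen of an aminooxy group, whose nitrogen bears two hydrogens. The other reactant, `O=[C:5]=[O:6]`, is carbon dioxide, with C5 double-bonded to O6 and to one more oxygen.

The new C1-C5 bond ties the ring carbon C1 to the carbon of carbon dioxide, while H2 leaves O2 for O6. C5-O6 drops to a single bond, and C4-O2 rises to a double bond. At the saddle point the reacting atoms form a ring of six atoms: C1, C5, O6, H2, O2 and C4.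

The product, `NO[C:4](=[O:2])C[CH:1](N)[C:5](=O)[OH:6]`, is an open chain. C5 now heads a carboxylic acid group, C1 bears that group beside its amino group, and C4 is a carbonyl carbon that keeps the aminooxy group.

Both barriers are electronic energies in the gas phase, counted from the separated molecules, on geometries from B3LYP-D3(BJ)/def2-SVP. -0.7 kcal/mol: by so much this step's barrier moves from M06-2X/def2-TZVP, 33.9 kcal/mol, to ωB97M-V/def2-TZVP, 33.2 kcal/mol. Over 119 steps of the class, computed alike, that change has a median of +1.4 kcal/mol; its middle eight tenths run from -0.2 kcal/mol to +2.2 kcal/mol: this step lies under the lower end of that span. The class's median move, +1.4 kcal/mol, is smaller than the allowance, so it is the allowance that counts; for a next step computed alike expect the barrier at ωB97M-V/def2-TZVP within 1.6 kcal/mol of its barrier at M06-2X/def2-TZVP plus the class's median: the sum lay that near in eight of ten or more of the steps counted. This step itself: 33.9 kcal/mol at M06-2X/def2-TZVP against 33.2 kcal/mol at ωB97M-V/def2-TZVP, 0.7 kcal/mol apart; with the median added 35.3 kcal/mol, 2.1 kcal/mol apart: outside the allowance; on this step the median added makes the miss larger, not smaller. This step belongs to the 119 steps counted.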